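In the reaction `CC(C)(C)[S@:9](=[O:4])[S:8][CH2:3]c1cccc(F)c1>>CC(C)(C)[S:9][OH:4].Fc1cccc([CH:3]=[S:8])c1`, a tert-butyl group sits on S9 and a meta-fluorophenyl ring on C3. The step drawn here, read from left to right, is a syn elimination of a thiosulfinate over five centres, giving a thiocarbonyl compound and a sulfenic acid. The reactant `CC(C)(C)[S@:9](=[O:4])[S:8][CH2:3]c1cccc(F)c1` is a thiosulfinate: S9 carries the tert-butyl group, a double bond to O4 and a single bond to S8, and it is drawn with a defined configuration. S8 links S9 to C3, a methylene carbon that bears H3, a second hydrogen and the aryl ring, whose fluorine stands meta to C3. O4 is bonded to S9 alone and carries no hydrogen in the reactant. No atom on either side of the reaction carries a formal charge. The product side holds two separate molecules. The sulfenic acid `CC(C)(C)[S:9][OH:4]` has S9 bonded to the tert-butyl group and to O4, and O4 bears the former H3; S9 is drawn here with no configuration. The thiocarbonyl compound `Fc1cccc([CH:3]=[S:8])c1` has C3 doubly bonded to S8, and C3 also bears the aryl ring and one hydrogen. The new bond on the product side is H3-O4: H3 passes from C3 to O4, and H3-C3 is gone. S8-S9 is gone as well, and S8 and S9 stand in different product molecules. C3-S8 rises to a double bond, and S9-O4 drops to a single bond. The atoms H3, C3, S8, S9 and O4 make up the ring of five atoms at the transition state. Reaction energies are differences between the separate, relaxed molecules of the two sides; the two levels differ in how the energy is computed, not in the structures: the geometries are those of B3LYP-D3(BJ)/def2-SVP; all energies are electronic energies in the gas phase. This step's reaction energy reads 14.5 kcal/mol at B3LYP-D3(BJ)/def2-SVP and 20.0 kcal/mol at B3LYP-D3(BJ)/def2-TZVP; the shift is +5.5 kcal/mol. Over 96 counted steps of this class, shifts run from +5.5 kcal/mol to +8.2 kcal/mol in eight cases of ten, with a median of +7.0 kcal/mol; this step, one of those counted, lies at the lower end of that span. Given a further step of the class, add 7.0 kcal/mol to the value at B3LYP-D3(BJ)/def2-SVP, and the result estimates that step's reaction energy at B3LYP-D3(BJ)/def2-TZVP, usually to within 1.5 kcal/mol, that span's farthest reach from its median; the margin tells how well the one level can stand in for the other in this class, not how accurate either is. For this step the rule yields 14.5 kcal/mol plus 7.0 kcal/mol, that is 21.5 kcal/mol; at B3LYP-D3(BJ)/def2-TZVP the calculation gives 20.0 kcal/mol, 1.5 kcal/mol away, inside the margin; if the 7.0 kcal/mol is left out, the gap comes to 5.5 kcal/mol.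

How often such an estimate holds was counted on some computed cases of the class; for further cases it may hold less often.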